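A: Begin at the reactant end, with every bond still as drawn. The reactant is `[H]/[N:1]=[N:2]/[NH:9][C:5](=C)C`. It is a chain of three nitrogens: N1 carries a hydrogen and is drawn with a double bond to N2, N2 is joined to N9, and N9 carries a hydrogen and the carbon C5. C5 belongs to a propenyl group, with a methylene end and a methyl group on it.

B: And the product?

A: `[H]/[N:1]=[N+:2](\[C:5](=C)C)[NH-:9]`. The three nitrogens are still linked in the same sequence, but the propenyl group now stands on the middle nitrogen. N2 is drawn with a positive formal charge and N9 with a negative one.

B: So the carbon moves from one nitrogen to its neighbour. Which bonds does that take?

A: C5-N2 forms and N9-C5 breaks. The atoms C5, N9 and N2 are the ones to watch.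

B: Then I have these questions. How long are the two carbon-nitrogen contacts as the group travels? Where on the path does the transition state lie? How high is it?

A: Two conventions come before any number. For the energies, what follows is electronic energy at B3LYP-D3(BJ)/def2-SVP in the gas phase wherever nothing else is named, with each barrier counted from the minimum at the reactant end of the path. For the bonding, bond orders are Wiberg bond orders in the IAO basis.

B: Good. Start near the beginning of the stretch. What I look at there is the distance from C5 to the nitrogen that it is to reach, and the bond that holds it to N9.

A: 2% into the stretch of the path in which the bonds change, the electronic energy at B3LYP-D3(BJ)/def2-SVP in the gas phase stands at 16.3 kcal/mol above the minimum at the reactant end of the path; C5-N2 is 2.24 Å long (bond order 0.01), N9-C5 is 1.44 Å long (0.99).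

B: Next I look for a point close to the top, again with both contacts of C5 side by side. How is the carbon held there?

A: 75% into that stretch the energy stands at 71.9 kcal/mol; C5-N2 is 1.60 Å long (bond order 0.68), N9-C5 is 1.81 Å long (0.40).

B: Where does the saddle point itself stand?

A: On the same scale, the transition state comes at 72% of the stretch of the path in which the bonds change. As a verdict on its position, judged by how far the bond changes have come, the transition state is late.

B: Can you locate each of the two bond changes on that scale?

A: For the new bond, C5-N2 reaches half of its change at 62% of the stretch of the path in which the bonds change. For the old one, N9-C5 reaches half of its change at 68% of that stretch.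

B: Is there any resting place for the propenyl group between the two nitrogens?

A: In the calculation the path has a single stage.

B: That leaves the height. What does the shift cost, counted from the reactant minimum?

A: The top of the path corresponds to a barrier of 72.5 kcal/mol in electronic energy above the minimum at the reactant end of the path at B3LYP-D3(BJ)/def2-SVP in the gas phase.

B: And with the energy evaluated again on the same geometries?

A: That single-point evaluation yields a barrier of 72.6 kcal/mol in electronic energy above the minimum at the reactant end of the path at ωB97M-V/def2-TZVP//B3LYP-D3(BJ)/def2-SVP in the gas phase.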